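How high is the barrier of this step, and what does its transition state look like, if all I have is the drawing?

That is a good question, and the fair way to answer it is to begin with what the forecaster could see, and what not. The forecaster saw the structures, the bonds that change, the level and the medium, and it saw no number of the calculation. You can share that view, so here is the step: `CC(C)Cc1cc[c:8]([O:1]/[CH:2]=[N:3]/C)nc1>>CC(C)Cc1cc[c:8]([N:3](C)[CH:2]=[O:1])nc1`. The step drawn here, read from left to right, is a Chapman rearrangement.

Read the drawing slowly. On the left, C8 is a carbon of the pyridine ring, right beside the ring nitrogen, and it carries O1. O1 is joined to C2, C2 is double-bonded to N3, and N3 bears a methyl group. An isobutyl group stands elsewhere on the ring. On the right, C8 carries N3, N3 still bears its methyl group, and C2 is double-bonded to O1. So the new bond C8-N3 forms and C8-O1 breaks. Meanwhile O1-C2 rises to a double bond and C2-N3 drops to a single bond.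

Now follow the reasoning from the drawing. The forecaster pictured C8 passing through a cyclic arrangement with O1, C2, N3 and C8 all joined. It reasoned that the ring nitrogen beside C8 would make this carbon ready to take up the lone pair of N3. The forecaster thought that the methyl group on N3 would add some nucleophilicity. The forecaster expected the angles at C2 and C8 to cost energy, and it expected a partly disrupted ring at C8 to cost energy as well. The forecaster judged the costs against the help and arrived at one figure for the barrier.

The geometry came from a second argument. The forecaster reasoned that the breaking and forming bonds would be of similar type. It expected C8-O1 to be stretched but unbroken at the transition state. It expected C8-N3 to stand at a partial-bond distance, slightly longer since nitrogen is larger. The forecaster concluded that the transition state would be central.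

Now to the calculation. Energies are given in electronic energy at ωB97M-V/def2-TZVP//B3LYP-D3(BJ)/def2-SVP in the gas phase and a barrier is counted from the minimum at the reactant end of the path, unless something else is named. The step comes with a -20.9 kcal/mol reaction energy at ωB97M-V/def2-TZVP//B3LYP-D3(BJ)/def2-SVP in the gas phase, in electronic energy, between the minima at the two ends of the path.

A word on the medium comes next. At B3LYP-D3(BJ)/def2-SVP, in electronic energy, the SMD (solvation model based on density) continuum model of toluene in place of the gas phase lowers the barrier, counted from the reactant at its lowest located minimum, by 1.5 kcal/mol. At B3LYP-D3(BJ)/def2-SVP, in electronic energy, the SMD (solvation model based on density) continuum model of acetonitrile in place of the gas phase lowers the barrier, counted from the reactant at its lowest located minimum, by 2.4 kcal/mol.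

Now the barrier itself. Level after level on the same structures (the saddle point and the minima on both sides, from B3LYP-D3(BJ)/def2-SVP), the barrier in electronic energy above the minimum at the reactant end of the path in the gas phase reads 39.6 kcal/mol at B3LYP-D3(BJ)/def2-SVP, 44.5 kcal/mol at M06-2X/6-31G(d), 38.8 kcal/mol at PBE0-D3(BJ)/def2-TZVP, 41.5 kcal/mol at ωB97X-D/def2-TZVP and 41.4 kcal/mol at ωB97M-V/def2-TZVP. The blind forecast of 34.0 kcal/mol for the barrier in electronic energy above the minimum at the reactant end of the path at ωB97M-V/def2-TZVP//B3LYP-D3(BJ)/def2-SVP in the gas phase came out 7.4 kcal/mol too low.

Then come the two bonds at C8. For the oxygen, the optimised structures have a C8-O1 distance of 1.38 Å at the reactant end of the path and a C8-O1 distance of 1.75 Å at the transition state. The forecast of 1.85 Å for C8-O1 came out 0.10 Å too long, which counts as a hit.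

The nitrogen is the partner to look at next, with a C8-N3 distance of 1.42 Å at the product end of the path and a C8-N3 distance of 1.87 Å at the transition state. The forecast of 1.95 Å for C8-N3 came out 0.08 Å too long, which counts as a hit.

Lengths give only part of the answer to your question about the look of the transition state, so let us turn to the bonding. Along the path the bonds change in one stage. For what comes now, the charges are IAO charges and the bond orders are of Wiberg's kind, in the IAO basis, at B3LYP-D3(BJ)/def2-SVP. The two bonds at C8 carry a bond order of 0.52 for C8-O1 at the transition state and a bond order of 0.47 for C8-N3. Around C2 the bonds carry a bond order of 1.32 for O1-C2 and a bond order of 1.60 for C2-N3.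

Charge stands at -0.32 e on O1 at the reactant end of the path and -0.39 e on O1 at the transition state. The nitrogen carries -0.31 e on N3 at the reactant end of the path and -0.24 e on N3 at the transition state.

Last, ask how far the bonds have come. C8-O1 has covered 46% of the way to its product bond order, and C8-N3 has covered 44% of the way to its product bond order. On average the two forming and breaking bonds stand at 45% of their change in bond order. The blind forecast that the transition state would be central holds: this is a central transition state.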